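Question: which bonds change in the step `C/[CH:8]=[CH:3]/[CH2:6][O:9]/[CH:4]=[CH:7]\C1CC1>>C[C@H:8]([CH:3]=[CH2:6])[C@@H:7](C1CC1)[CH:4]=[O:9]`, and what barrier does the calculation give for it?

C7-C8 is the bond that forms, and O9-C6 is the bond that breaks. The reactant is an allyl vinyl ether: O9 links C6, the methylene carbon of the allyl part, to C4, the vinyl carbon next to oxygen. Reading along the chain gives C8, C3, C6, O9, C4 and C7, six atoms with a double bond between C8 and C3 at one end and a double bond between C4 and C7 at the other. C8 carries a methyl group and C7 carries a cyclopropyl group, so the two atoms that must join are the two ends of this chain, each bearing one substituent. As drawn, the methyl group and C6 stand trans across the double bond between C8 and C3, and O9 and the cyclopropyl group stand cis across the double bond between C4 and C7.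

With C7-C8 new and O9-C6 lost, four other bonds change order in the same step. C4-O9 rises to a double bond, and O9 and C4 become the carbonyl of an aldehyde. C7-C4 drops to a single bond, so C7 is a saturated carbon bearing the aldehyde group, the cyclopropyl group, a hydrogen and C8. C6-C3 rises to a double bond, and C6 becomes the methylene end of a new vinyl group. C3-C8 drops to a single bond, so C8 is a saturated carbon bearing the methyl group, that vinyl group, a hydrogen and C7. The product `[CH2:6]=[CH:3][C@@H:8](C)[C@H:7]([CH:4]=[O:9])C1CC1` is an aldehyde with C7 and C8 as neighbouring stereocentres, each drawn with a defined configuration. The three-membered ring of the cyclopropyl group and the methyl group stay as drawn in the reactant. All of this passes through one saddle point, at which the reacting atoms form a ring of six atoms in a chair shape.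

Each number in a solvent rests on single points at the gas-phase geometries, in electronic energy at B3LYP-D3(BJ)/def2-SVP, and is set against the gas phase; the barrier is counted from the minimum at the reactant end of the path; up to 0.5 kcal/mol counts as about the same. The calculation finds a barrier of 25.6 kcal/mol in the gas phase for this step. Acetonitrile lowers the barrier by 1.2 kcal/mol in the conductor-like model and lowers it by 0.2 kcal/mol in SMD: the second counts as about the same as in the gas phase. Toluene lowers the barrier by 0.6 kcal/mol in the conductor-like model and raises it by 0.3 kcal/mol in SMD: the second counts as about the same as in the gas phase. Acetonitrile leaves the barrier 0.6 kcal/mol below where toluene leaves it, both in the conductor-like model. Charges are IAO charges. The labelled atoms are C3, C4, C6, C7, C8 and O9 of the chain as drawn, and at them C7-C8 forms, O9-C6 breaks, C4-O9 and C6-C3 rise to double bonds, and C7-C4 and C3-C8 drop to single bonds. The labelled atoms bear 0.22 e more charge, whatever its sign, at the transition state than at the reactant end of the path. Take 100 steps computed alike whose labelled atoms bear over 0.10 e more charge, signs aside, at the transition state: acetonitrile in the conductor-like model lowers the barrier in 64 of them, leaves it about the same in 20 and raises it in 16; this step is among the 64 with the lower barrier; in SMD acetonitrile leaves this step's barrier about the same.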